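In the reactant `CC(C)(C)O[C:6]1=[C:4](C)[CH2:1][S:5](=O)(=O)[CH2:3]1`, a tert-butoxy group stands on C6 through its oxygen atom and a methyl group stands on C4, and these two carbons are joined by the ring double bond. The reaction as drawn is `CC(C)(C)O[C:6]1=[C:4](C)[CH2:1][S:5](=O)(=O)[CH2:3]1>>CC(C)(C)O[C:6]([C:4](C)=[CH2:1])=[CH2:3].O=[S:5]=O`. The step drawn here, read from left to right, is a cheletropic loss of sulfur dioxide from a 3-sulfolene to a diene. The ring of the reactant has five atoms, four of carbon and one of sulfur. S5 bears two doubly bonded oxygen atoms and is flanked by the methylene carbons C3 and C1, each carrying two hydrogens. C3 is bonded to C6, the carbon with the tert-butoxy group, and C1 is bonded to C4, the carbon with the methyl group. C6 and C4 carry no hydrogen. On the product side stand two molecules, and no atom on either side carries a formal charge. One is the open-chain diene `CC(C)(C)O[C:6]([C:4](C)=[CH2:1])=[CH2:3]`, whose chain of four carbons runs C3, C6, C4, C1. The other is sulfur dioxide `O=[S:5]=O`, made up of S5 and its two oxygen atoms. Two bonds break, C3-S5 and C1-S5, and no bond forms between atoms that were apart. C3-C6 rises to a double bond, C4-C1 rises to a double bond, and C6-C4 drops to a single bond. In the diene, C3 and C1 are terminal methylene carbons. One set of geometries, optimised at B3LYP-D3(BJ)/def2-SVP, serves both levels; all energies are electronic energies in the gas phase; by reaction energy is meant the difference between the separate, relaxed molecules of the two sides. This step's reaction energy reads 18.1 kcal/mol at M06-2X/def2-TZVP and 19.0 kcal/mol at ωB97M-V/def2-TZVP, a shift of +0.9 kcal/mol. Among the 493 steps counted for this class, the median shift is +0.8 kcal/mol and eight of ten fall between +0.4 kcal/mol and +1.5 kcal/mol; this step is among those counted and lies inside that span. Given a further step of the class, its reaction energy at M06-2X/def2-TZVP plus 0.8 kcal/mol stands for the one at ωB97M-V/def2-TZVP; 0.7 kcal/mol is the margin, that span's farthest reach from its median; the margin tells how well the one level can stand in for the other in this class, not how accurate either is. For this step the rule yields 18.1 kcal/mol plus 0.8 kcal/mol, that is 18.9 kcal/mol, against 19.0 kcal/mol at ωB97M-V/def2-TZVP, 0.1 kcal/mol away, inside the margin.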